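`[N-:2]=[N+:1]=[O:6].C[Si](C)(C)/[CH:4]=[CH:5]/C`

Two bonds have to be made here, O6-C5 and N2-C4, and you can read them straight off the reaction as drawn: `[N-:2]=[N+:1]=[O:6].C[Si](C)(C)/[CH:4]=[CH:5]/C>>C[Si](C)(C)[C@H:4]1[N:2]=[N:1][O:6][C@@H:5]1C`. As drawn, from left to right, this step is a 1,3-dipolar cycloaddition of nitrous oxide to an alkene.

What stands on the left? Nitrous oxide is a chain of three atoms, N2, N1 and O6, with a negative formal charge on the terminal nitrogen N2 and a positive formal charge on the middle nitrogen N1. Its partner is an alkene: C4 carries a trimethylsilyl group and one hydrogen, C5 carries a methyl group and one hydrogen, and these two groups stand trans across the double bond between C4 and C5.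

And on the right? You have one molecule with no formal charges, a five-membered ring made of C4, N2, N1, O6 and C5, with a double bond between N2 and N1. What is gone? No pair of atoms comes apart in the drawing. C5-C4 drops to a single bond. O6-N1 drops to a single bond as well. Where do the new bonds end up? O6 now links N1 to C5, and N2 is bonded to C4. C4 and C5 are both stereocentres in the ring, each drawn with a defined configuration.

The energies are electronic, in the gas phase; each reaction energy is taken between the separate, relaxed molecules of the two sides; the two levels differ in how the energy is computed, not in the structures: the geometries are those of B3LYP-D3(BJ)/def2-SVP. This step's reaction energy is -3.9 kcal/mol at B3LYP/def2-SVP and -9.8 kcal/mol at B3LYP-D3(BJ)/def2-SVP: the reaction energy shifts by -5.9 kcal/mol. Over 284 counted steps of this class, the median shift is -5.0 kcal/mol, with eight of ten between -6.1 kcal/mol and -4.0 kcal/mol; this step, one of those counted, lies inside that span. For a further step of this class, take 5.0 kcal/mol off the value at B3LYP/def2-SVP, and the result estimates that step's reaction energy at B3LYP-D3(BJ)/def2-SVP, usually to within 1.1 kcal/mol, that span's farthest reach from its median; it is the shift's spread that the margin measures: how near either level comes to the true value is another matter. This step by the rule: -3.9 kcal/mol less 5.0 kcal/mol comes to -8.9 kcal/mol; the value computed at B3LYP-D3(BJ)/def2-SVP is -9.8 kcal/mol, a gap of 0.9 kcal/mol, inside the margin; taken over unchanged, the value at B3LYP/def2-SVP would lie 5.9 kcal/mol from the one at B3LYP-D3(BJ)/def2-SVP.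

How often such an estimate holds was counted on some computed cases of the class; for further cases it may hold less often.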